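Start with what the drawing itself shows: `C=C/[CH:9]=[CH:3]\[CH:4]=[C:1](\OC)[CH2:5]C>>C=C[CH2:9]/[CH:3]=[CH:4]\[C:1](OC)=[CH:5]\C`. C5 carries a methyl group and the hydrogen H5. Its neighbour C1 carries a methoxy group. C9, at the other end of the chain, carries a vinyl group.

The step drawn here, read from left to right, is a [1,5]-sigmatropic hydrogen shift.

The bond H5-C9 forms and H5-C5 breaks. C5-C1 rises to a double bond, C4-C3 rises to a double bond, C1-C4 drops to a single bond, and C3-C9 drops to a single bond.

What can be asked of these structures before any energy is known? The forecaster reasoned that the methyl group and the methoxy group should ease the break of H5-C5. It reasoned that the vinyl group would give up part of its conjugation at the saddle point, and that this would push the barrier back up. The forecaster judged that a flexible open chain would make the shift demanding. In the product, the vinyl group was expected to stand isolated behind the new methylene at C9. The forecaster concluded that this lost conjugation would outweigh the small gains in substitution that it mistakenly assumed (in fact reactant and product each have a mono-, a di- and a trisubstituted double bond), and that the step would end uphill.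

A barrier means nothing until its terms are fixed. What has to be agreed? Barriers are counted from the reactant at its lowest located minimum; unless something else is named they are given in electronic energy, in the gas phase, at ωB97M-V/def2-TZVP//B3LYP-D3(BJ)/def2-SVP.

How high, then, is the climb? The calculation finds a barrier in electronic energy above the reactant at its lowest located minimum at ωB97M-V/def2-TZVP//B3LYP-D3(BJ)/def2-SVP in the gas phase that comes to 45.0 kcal/mol. The blind forecast of 36.0 kcal/mol for the barrier in electronic energy above the reactant at its lowest located minimum at ωB97M-V/def2-TZVP//B3LYP-D3(BJ)/def2-SVP in the gas phase came out 9.0 kcal/mol too low.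

Is that the figure to trust, or does it move with the kind of energy? Zero-point energy is the first term to ask about, and with it the calculation arrives at a barrier in electronic energy with zero-point energy above the reactant at its lowest located minimum at ωB97M-V/def2-TZVP//B3LYP-D3(BJ)/def2-SVP in the gas phase that comes to 41.3 kcal/mol. With enthalpy the figure becomes a barrier in enthalpy above the reactant at its lowest located minimum at ωB97M-V/def2-TZVP//B3LYP-D3(BJ)/def2-SVP in the gas phase that comes to 40.8 kcal/mol. Free energy asks for a choice of treatment, and the harmonic one stands at a barrier in free energy (harmonic, 1 atm) above the reactant at its lowest located minimum at ωB97M-V/def2-TZVP//B3LYP-D3(BJ)/def2-SVP in the gas phase that comes to 42.7 kcal/mol. The low modes need their own look, and next comes a barrier in free energy (low modes after Grimme, 1 atm) above the reactant at its lowest located minimum at ωB97M-V/def2-TZVP//B3LYP-D3(BJ)/def2-SVP in the gas phase that comes to 42.1 kcal/mol.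

What does the standard state do? The standard state names the pressure or concentration at which every species of a free energy is taken to stand. On the molar scale the harmonic treatment shows a barrier in free energy (harmonic, 1 M) above the reactant at its lowest located minimum at ωB97M-V/def2-TZVP//B3LYP-D3(BJ)/def2-SVP in the gas phase that comes to 42.7 kcal/mol. The low-mode treatment on that scale shows a barrier in free energy (low modes after Grimme, 1 M) above the reactant at its lowest located minimum at ωB97M-V/def2-TZVP//B3LYP-D3(BJ)/def2-SVP in the gas phase that comes to 42.1 kcal/mol.

Where does the step lead, once the saddle point is passed? The path ends with a reaction energy in electronic energy between the minima at the two ends of the path at ωB97M-V/def2-TZVP//B3LYP-D3(BJ)/def2-SVP in the gas phase that comes to 2.2 kcal/mol. The optimisation level gives a reaction energy in electronic energy between the minima at the two ends of the path at B3LYP-D3(BJ)/def2-SVP in the gas phase that comes to 4.5 kcal/mol. The separate molecules show a reaction energy in electronic energy between the separate, relaxed molecules of the two sides at ωB97M-V/def2-TZVP//B3LYP-D3(BJ)/def2-SVP in the gas phase that comes to 8.6 kcal/mol. The blind forecast of 4.0 kcal/mol for the reaction energy in electronic energy between the separate, relaxed molecules of the two sides at ωB97M-V/def2-TZVP//B3LYP-D3(BJ)/def2-SVP in the gas phase came out 4.6 kcal/mol too low.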